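`c1ccc(C[S@:5]([S:8][CH3:6])=[O:7])cc1`

Which bonds among the named atoms H6, C6, S8, S5 and O7 have to be made and broken in `c1ccc(C[S@:5]([S:8][CH3:6])=[O:7])cc1>>[CH2:6]=[S:8].c1ccc(C[S:5][OH:7])cc1`?

The step drawn here, read from left to right, is a syn elimination of a thiosulfinate over five centres, giving a thiocarbonyl compound and a sulfenic acid.

What stands on the left side? One molecule, `[CH3:6][S:8][S@:5](=[O:7])Cc1ccccc1`. S5 is a sulfur atom drawn with a double bond to O7, and it bears a benzyl group; the stereo mark of the drawing stands on S5. S8 is a second sulfur atom, singly bonded to S5 and to C6. C6 is a methyl carbon, with H6 as one of its three hydrogens.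

What stands on the right side? Two molecules. `[CH2:6]=[S:8]` is the thiocarbonyl compound, made up of C6 and S8, with two hydrogens on C6. `[OH:7][S:5]Cc1ccccc1` is the sulfenic acid, in which S5 has a single bond to O7 and O7 carries the former H6. The stereo mark on S5 has no counterpart on this side, where S5 has two bonds.

Which bonds are new, and which are gone? H6-O7 is the one new bond. H6-C6 breaks, and S8-S5 breaks. C6-S8 rises to a double bond, and S5-O7 drops to a single bond.

What shape do the reacting atoms take at the transition state? They form a ring of five atoms: H6, C6, S8, S5 and O7.

Energies, geometries and harmonic frequencies alike come from B3LYP-D3(BJ)/def2-SVP, gas phase; in this class one molecule becomes two; both reaction energies are taken between the separate, relaxed molecules of the two sides, the reactant side's energy being taken off the product side's. The electronic reaction energy of this step, 23.9 kcal/mol, becomes 21.1 kcal/mol with zero-point energy: the correction amounts to -2.8 kcal/mol. Zero-point energy is what vibrations hold even at absolute zero; two molecules made from one have fewer vibrations together than the one had. Class aside, over 8,144 computed steps in which one molecule becomes two, none larger than 24 non-hydrogen atoms, the middle one of the corrections is -3.8 kcal/mol; four in five stay between -5.0 kcal/mol and -2.4 kcal/mol; where no class is known, take 3.8 kcal/mol off the electronic reaction energy and keep a margin of 1.4 kcal/mol. In this class by itself 83 steps are counted: a median correction of -2.5 kcal/mol, with four in five from -2.8 kcal/mol to -2.0 kcal/mol; this step's own correction lies at the lower end of that range. The class's rule gives a further step's reaction energy with zero-point energy as its electronic reaction energy less 2.5 kcal/mol, give or take 0.5 kcal/mol, that range's farthest reach from its median; such a margin covers the correction alone and says nothing of how accurate either reaction energy is. On this step, by the count of molecules alone, 23.9 kcal/mol less 3.8 kcal/mol gives 20.1 kcal/mol, 1.0 kcal/mol from the computed 21.1 kcal/mol: inside the count's margin of 1.4 kcal/mol. Worked with the class's median, 23.9 kcal/mol less 2.5 kcal/mol comes to 21.4 kcal/mol, 0.3 kcal/mol from the computed 21.1 kcal/mol, inside the class's margin of 0.5 kcal/mol; on this step the class's rule is the closer of the two.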